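`CC(C)/[CH:8]=[S+:7]/[O-:9].C[C:6](C(=O)C(F)(F)F)=[CH2:2]`

The ring in which the bonds change has five atoms at the saddle point: C8, S7, O9, C6 and C2. The reaction, with its atoms labelled, runs `CC(C)/[CH:8]=[S+:7]/[O-:9].C[C:6](C(=O)C(F)(F)F)=[CH2:2]>>CC(C)[C@H:8]1[S:7][O:9][C@:6](C)(C(=O)C(F)(F)F)[CH2:2]1`. As drawn, from left to right, this step is a 1,3-dipolar cycloaddition of a sulfine (a thiocarbonyl oxide) to an alkene.

Which bonds does the drawing ask to change? On the left, C8 carries the isopropyl group and one hydrogen and is double-bonded to S7. S7 bears the positive formal charge and holds O9, the atom with the negative one. In the second molecule C6 carries a methyl group and the trifluoroacetyl group, and C2 is the methylene end of the double bond. O9 and C6 share no bond on the left, and neither do C8 and C2. Two bonds form, C8-C2 and O9-C6. C8-S7 drops to a single bond, and C2-C6 drops to a single bond. In the product C2 stands between C6 and C8, and S7 is bonded to both C8 and O9.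

Where do the structures come from? The saddle point, which is exo and has the trifluoroacetyl carbonyl s-trans to the reacting C2-C6 double bond, and the minima on both sides were optimised at B3LYP-D3(BJ)/def2-SVP. M06-2X/6-311+G(d,p) and M06-2X/6-31G(d) are single points on those geometries. Two questions stand open for this one saddle point. What does each of these two levels do to the barrier? And how high is the barrier at each of them?

Now the energies. Barriers are counted from the separated molecules; unless something else is named they are given in electronic energy, in the gas phase, at B3LYP-D3(BJ)/def2-SVP. For the first of the two single-point levels, set against B3LYP-D3(BJ)/def2-SVP, M06-2X/6-311+G(d,p)//B3LYP-D3(BJ)/def2-SVP raises the barrier, counted from the separated molecules, by 6.6 kcal/mol, both in electronic energy in the gas phase. Then the other basis set: set against B3LYP-D3(BJ)/def2-SVP, M06-2X/6-31G(d)//B3LYP-D3(BJ)/def2-SVP raises the barrier, counted from the separated molecules, by 4.5 kcal/mol, both in electronic energy in the gas phase.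

How high is the barrier, then? With the saddle point and the minima on both sides kept as optimised at B3LYP-D3(BJ)/def2-SVP, the barrier in electronic energy above the separated molecules in the gas phase comes to 1.9 kcal/mol at B3LYP-D3(BJ)/def2-SVP, 8.5 kcal/mol at M06-2X/6-311+G(d,p) and 6.4 kcal/mol at M06-2X/6-31G(d).

The two molecules also have a complex as a minimum. How high is the barrier from there? That path has a barrier in electronic energy above the complex of the two partners at B3LYP-D3(BJ)/def2-SVP in the gas phase that comes to 11.3 kcal/mol. And how do the two counts stand to each other? Counted from the complex of the two partners the barrier in electronic energy at B3LYP-D3(BJ)/def2-SVP in the gas phase is 9.4 kcal/mol higher than counted from the separated molecules. The depth of the complex is no sharp number here: in a double-zeta basis close partners borrow each other's basis functions, and that lowers both the complex and the transition state by a few kcal/mol against the separated molecules.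

One quantity remains: what separates the two sides of the drawn reaction? The step comes out with a reaction energy of -43.7 kcal/mol in electronic energy between the separate, relaxed molecules of the two sides at B3LYP-D3(BJ)/def2-SVP in the gas phase. Next comes a reaction energy of -45.7 kcal/mol in electronic energy between the separate, relaxed molecules of the two sides at M06-2X/6-311+G(d,p)//B3LYP-D3(BJ)/def2-SVP in the gas phase. The remaining level has a reaction energy of -51.6 kcal/mol in electronic energy between the separate, relaxed molecules of the two sides at M06-2X/6-31G(d)//B3LYP-D3(BJ)/def2-SVP in the gas phase. Outside that comparison, ωB97M-V/def2-TZVP, which benchmarks usually find more accurate, gives this step a barrier of 14.8 kcal/mol above the separated molecules and a reaction energy of -34.9 kcal/mol on the same geometries.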